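Bonds to make and break in `C[N+:3](C)([CH2-:8])[CH2:4][CH3:7]>>C[N:3](C)[CH3:8].[CH2:4]=[CH2:7]`: H7-C8 forms, H7-C7 breaks and C4-N3 breaks. The step drawn here, read from left to right, is an alpha',beta elimination of a free ammonium ylide over five centres, the ylide carbon taking the beta hydrogen, giving an alkene and a tertiary amine. The reactant `[CH2-:8][N+:3](C)(C)[CH2:4][CH3:7]` is the ylide, with formal charges of plus on N3 and minus on C8. N3 bears four carbons: two methyl groups, the methylene carbon C8, and C4 of an ethyl group. C8 carries two hydrogens. C4 is a methylene joined to N3 and C7, and C7 is the methyl end of that ethyl group, holding H7 and two further hydrogens. The five centres form a chain in the reactant: C8 on N3, N3 on C4, C4 on C7, C7 on H7. The products are two separate molecules, the tertiary amine `C[N:3](C)[CH3:8]` and the alkene `[CH2:4]=[CH2:7]`. New in the amine: the former H7 on C8, now a methyl carbon, and a neutral N3 with three methyl groups. New in the alkene: C7-C4 rises to a double bond, with two hydrogens on each of C4 and C7. The two barriers are taken from the reactant at its lowest located minimum; one level serves throughout, B3LYP-D3(BJ)/def2-SVP, for geometries and harmonic frequencies too; free energies are for an ideal gas at 1 atm, 298.15 K; in this class one molecule passes through the saddle point. The Gibbs free energy of activation is the electronic barrier plus the changes in zero-point energy and thermal enthalpy, plus the entropy term, which is minus the temperature times the change in entropy. The electronic barrier of this step, 6.7 kcal/mol, becomes 4.7 kcal/mol in free energy: the correction amounts to -2.0 kcal/mol. A median correction of -2.9 kcal/mol comes from 35 counted steps of the class; the range -4.2 kcal/mol to -1.5 kcal/mol covers four of five; the step told here lies inside that range. To estimate a further step of this class, take 2.9 kcal/mol off its electronic barrier and expect to be within 1.4 kcal/mol, as for at least four in five counted steps. Applied here the rule yields 3.8 kcal/mol, the calculation 4.7 kcal/mol; that leaves 0.9 kcal/mol, which is inside the margin. On the same geometries the more reliable ωB97M-V/def2-TZVP gives this step an electronic barrier of 16.6 kcal/mol.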